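In `c1cc([C:3]#[CH:7])co1.C1CO[BH:1]O1>>c1cc([C:3](=[CH2:7])[B:1]2OCCO2)co1`, the triple bond C3-C7 carries a furan ring on C3 and one hydrogen on C7. As drawn, from left to right, this step is a hydroboration of an alkyne by a free monomeric borane, boron and hydrogen adding to one side over four centres. The furan ring is five-membered, and the ring carbon bonded to C3 lies one atom away from the ring oxygen, with a ring carbon between them. The borane is also a five-membered ring, built from B1, two oxygens and two methylene carbons. B1 stands between the two oxygens, each bonded directly to it, and its remaining substituent is H1. Each oxygen is bonded on to a methylene carbon, and the two methylene carbons are bonded to each other. Four atoms react: C3, C7, B1 and H1. B1-H1 breaks; C3-B1 and C7-H1 form. The triple bond C3-C7 is a double bond in the product. New in the product is an alkene in which C3 bears the furan ring and the boron ring, C7 is a methylene end, and B1 has three bonds, to C3 and to its two ring oxygens. One level throughout, B3LYP-D3(BJ)/def2-SVP, geometries and harmonic frequencies included; 298.15 K, ideal gases at 1 atm each; in this class two molecules meet at the saddle point; each barrier is taken from the separated molecules. From electronic to Gibbs free energy a barrier adds three changes: zero-point energy, thermal enthalpy, and entropy times minus the temperature. This step shows 30.6 kcal/mol as electronic barrier and 43.2 kcal/mol in free energy, hence a correction of +12.6 kcal/mol. By itself the entropy term is +13.0 kcal/mol: two molecules that moved freely are one unit at the saddle point, and that motion is now vibration. In the 126 steps counted for this class the median correction is +12.8 kcal/mol, four in five from +11.2 kcal/mol to +14.2 kcal/mol; this step's correction lies inside that range. The electronic barrier of a further step, raised by 12.8 kcal/mol, estimates the barrier in free energy; the margin, 1.6 kcal/mol, was enough for at least four in five counted steps. For this step the sum is 43.4 kcal/mol, the computed barrier 43.2 kcal/mol: a gap of 0.2 kcal/mol, inside the margin.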